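`[Pd:6]([C@H:3]([CH2:1]c1cc2C(N(C[C@H](CCN(C)C)Oc2nc1C)C)=S)C(OC)=O)(<-[P:5](C(C)(C)C)(C(C)(C)C)C(C)(C)C)[Br:4]`

Beside the metal sit a methyl ester on C3 and a pyridine ring on the neighbouring carbon, C1. The step is drawn here: `[Pd:6]([C@H:3]([CH2:1]c1cc2C(N(C[C@H](CCN(C)C)Oc2nc1C)C)=S)C(OC)=O)(<-[P:5](C(C)(C)C)(C(C)(C)C)C(C)(C)C)[Br:4]>>[PdH:6]<-1(<-[P:5](C(C)(C)C)(C(C)(C)C)C(C)(C)C)([Br:4])<-[CH:1](c2c(C)nc3c(C(N(C[C@@H](O3)CCN(C)C)C)=S)c2)=[CH:3]1C(OC)=O`. C3 carries Pd6, the ester, C1 and a hydrogen of its own, and it is a stereocentre in the starting form. C1 carries the pyridine ring, H1 and another hydrogen. The pyridine ring has a methyl group beside its nitrogen, and on the far side of that nitrogen a ring oxygen leads into a fused ring. That fused ring holds a thioamide with a methyl group on its nitrogen, and a stereocentre with a dimethylaminoethyl chain. These far groups carry no labels and stay as they are.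

The step is the loss of a beta hydrogen from a palladium alkyl to the metal. At the start Pd6 carries tri-tert-butylphosphine and bromide. In the drawing Pd6-H1 forms while C1-H1 breaks; C1 joins Pd6 as part of the bound alkene. In the end form C3 keeps its ester and its hydrogen, C1 keeps the pyridine ring and its other hydrogen, and C3-C1 is drawn as a double bond. Both geometries and energies were taken from a neural network potential named OrbMol v2.

The drawing leaves some matters open. Does the metal already touch H1 before the step begins? At the start H1 and C1 are held by Pd6 in an agostic contact, which the drawing does not show. Which atom stands opposite which on the metal? At the start C3 stands across Pd6 from P5, at the end the former H1 from Br4; forms with the ligands rearranged were not examined. On which side of the double bond do the ester and the pyridine ring end up? The bound alkene ends with its two groups on one side of the double bond.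

The walk through the shape starts with the moving hydrogen. In the first minimum C1-H1 is 1.17 Å, at the transition state 1.65 Å, and at the transition state Pd6-H1 is 1.54 Å, in the second minimum 1.51 Å. The carbon frame comes next. Pd6-C1 goes from 2.35 Å in the first minimum to 2.25 Å in the transition state, and Pd6-C3 runs from 2.02 Å through 2.15 Å in the transition state to 2.28 Å. In the first minimum C3-C1 is 1.50 Å, at the saddle point 1.41 Å, in the second minimum 1.37 Å. The ligands on the metal follow. Pd6-P5 runs from 2.42 Å in the first minimum to 2.35 Å in the transition structure and to 2.31 Å in the second minimum, and Pd6-Br4 comes to 2.51 Å at the saddle, against 2.45 Å in the first minimum and 2.56 Å in the second minimum. At the saddle point the angle P5-Pd6-H1 is 85°, in the second minimum 75°.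

OrbMol v2 approximates ωB97M-V/def2-TZVPD, and a small network taught at this level on similar steps corrected the electronic energies. The energies are read last, at the same points of the path. Barriers count from the starting form, as gas-phase electronic energy. The step takes a climb of 4.3 kcal/mol to the saddle point. The path was traced from a single starting conformer. Counted from the start, the final form is 2.5 kcal/mol higher. In one direction, forward or back, the barrier is near the error of the method. Electronic energies contain no zero-point energy, while a hydrogen moves in this step. This is a single step of the cycle, from a complex taken as formed.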